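`C/[C:9](=N/[CH:1]=[CH2:4])[O:5]N`

Which bonds have to be made and broken between C9, C1, C4 and O5? Here is the reaction: `C/[C:9](=N/[CH:1]=[CH2:4])[O:5]N>>C[C:9]1=N[CH:1]1[CH2:4][O:5]N`. A class here gathers steps in which the same bonds change; in this step a carbon-carbon bond forms, a carbon-oxygen bond forms, a carbon-oxygen bond breaks and a carbon-carbon double bond becomes a single bond; its fellow members are steps that start from one molecule, from a public data set, recomputed here. Membership goes by the changing bonds and by which of them share an atom, not by what else the molecule bears; the largest member has 10 non-hydrogen atoms.

What do you have in front of you at the start? An open chain with one nitrogen at its centre. That nitrogen carries a double bond to C9 and a single bond to C1. C1 bears one hydrogen and is doubly bonded to C4, a methylene end, and the two carbons are a vinyl group on the nitrogen. C9 bears a methyl group and O5, and O5 in turn carries an amino group. What has to change? C9-C1 forms and C4-O5 forms. C9-O5 breaks, and C1-C4 drops to a single bond. What does that ask of O5? It parts from C9 and binds to the methylene end, taking its amino group along. The reacting atoms at the saddle point make a ring of four atoms: C9, C1, C4 and O5. And what is new in the product? A ring of three atoms, made up of C9, C1 and the nitrogen, with C1 now bearing a side chain in which C4 is a methylene group joined to O5.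

Geometries from B3LYP-D3(BJ)/def2-SVP; on them electronic energies in the gas phase, barriers from the minimum at the reactant end of the path. Between B3LYP-D3(BJ)/def2-SVP and ωB97M-V/def2-TZVP this step's barrier moves by +1.7 kcal/mol: from 84.7 kcal/mol to 86.4 kcal/mol. For that change the class's median is +0.1 kcal/mol over 125 steps computed alike; eight of ten lie between -1.9 kcal/mol and +3.1 kcal/mol; this step lies inside that span. The class's median move is small, +0.1 kcal/mol, so it is the allowance that counts; the barrier at ωB97M-V/def2-TZVP of a next step computed alike is estimated by its barrier at B3LYP-D3(BJ)/def2-SVP with the class's median added, give or take 3.0 kcal/mol: of the steps counted, eight of ten or more bear that out. This step itself: 84.7 kcal/mol at B3LYP-D3(BJ)/def2-SVP against 86.4 kcal/mol at ωB97M-V/def2-TZVP, 1.7 kcal/mol apart; with the median added 84.8 kcal/mol, 1.6 kcal/mol apart: within the allowance. This step belongs to the 125 steps counted.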